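What stays the same in both reactions is the five-membered carbon ring with a silyl group on it. The 3-pyridyl member draws it as `c1cncc([C:8]2=[CH:3][CH:2]=[CH:5][C@H:6]2[SiH3:7])c1>>c1cncc([C@@:8]2([SiH3:7])[CH:6]=[CH:5][CH:2]=[CH:3]2)c1`. In the reactant the silyl group sits on C6, and in the product it sits on the neighbouring ring atom C8. Si7-C6 breaks and Si7-C8 forms in the same step. The drawn double bonds of the ring move as well: C6-C5 rises to a double bond, C3-C2 rises to a double bond, C8-C3 drops to a single bond, and C2-C5 drops to a single bond.

What differs is one group, and it stands on C8. That atom gains the bond to Si7, which puts the change on a reacting atom itself. The 3-pyridyl member has a 3-pyridyl group there. The methoxy member, `COC1=CC=C[C@@H]1[SiH3]`, has a methoxy group in the same place. Two questions are open. How high is the barrier in each member? And how do the bonds and charges of each transition state look?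

The barrier comes up for answer now. Unless the sentence names something else, read every energy as electronic energy at ωB97M-V/def2-TZVP on geometries from B3LYP-D3(BJ)/def2-SVP in the gas phase and every barrier as measured from the reactant at its lowest located minimum. For this pair, the calculation finds that going from the methoxy member to the 3-pyridyl member lowers the barrier in electronic energy above the reactant at its lowest located minimum at ωB97M-V/def2-TZVP//B3LYP-D3(BJ)/def2-SVP in the gas phase by 4.7 kcal/mol, from 19.3 kcal/mol to 14.6 kcal/mol.

Now the transition states, one bond at a time. By bond order is meant the Wiberg bond order in the IAO basis, by charge the IAO charge, at B3LYP-D3(BJ)/def2-SVP. The group stands on C8. The next bond to ask about is Si7-C8, the new one. How far has it come at the saddle point of each member? The share of its change in bond order that Si7-C8 has made at the transition state of the 3-pyridyl member, 53%, is smaller than that at the transition state of the methoxy member, 59%.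

C6 carries neither group, and it is bonded to C8. How far has Si7-C6, the bond that breaks, come in each member? The share of its change in bond order that Si7-C6 has made at the transition state of the methoxy member, 61%, is larger than that at the transition state of the 3-pyridyl member, 53%.

Where does each transition state then stand between reactant and product? In the calculation, the transition state of the 3-pyridyl member is central, and the transition state of the methoxy member is late.

What charge does the atom with the varied group carry at that point? The charge on C8 at the transition state of the methoxy member, 0.09 e, is more positive than that at the transition state of the 3-pyridyl member, -0.10 e. For the two ends of the breaking bond, the two members are about the same in the charge on Si7 and the charge on C6, all at the transition state.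

Where does the step end in each member, once Si7 has settled on C8 and the ring has its new double bonds? The reaction energy in electronic energy between the reactant and the product, each at its lowest located minimum at ωB97M-V/def2-TZVP//B3LYP-D3(BJ)/def2-SVP in the gas phase for the methoxy member, 14.1 kcal/mol, is higher than that for the 3-pyridyl member, 5.5 kcal/mol.

The calculation adds a second pair of barriers, taken from the geometry calculations: the barrier in electronic energy above the reactant at its lowest located minimum at B3LYP-D3(BJ)/def2-SVP in the gas phase for the 3-pyridyl member, 17.2 kcal/mol, is lower than that for the methoxy member, 20.9 kcal/mol.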